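Which groups sit on the reacting atoms? The drawing answers that: `C=[CH:1][O:5][C:8](=C)[N:2](N)O>>C=[C:8]=[O:5].C=[CH:1][N:2](N)O`. On the left-hand side C8 carries three groups: a methylene end joined by a double bond, the oxygen O5 and the nitrogen N2. O5 has one further neighbour, C1, and C1 is the inner carbon of a vinyl group. C1 and C8 each hold a double bond to a methylene carbon, so O5 stands between two unsaturated carbons. N2 has two further neighbours, an amino group and a hydroxyl group, so it is bonded to two heteroatoms and one carbon. No atom carries a formal charge, and the reactant holds no ring.

What has to change to reach the right-hand side? One molecule goes in and two come out. In one of them C1 keeps its methylene end and is bonded to N2, and N2 keeps its amino and hydroxyl groups. The other holds C8 and O5, with the methylene end of C8 still in place. So N2-C1 forms, while C1-O5 and N2-C8 break, and C8-O5 rises to a double bond. One bond forms and two break. In the reactant C1 and N2 are three bonds apart, along the chain through O5 and C8. The reacting atoms C1, O5, C8 and N2 form a ring of four atoms in the transition state.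

What could one foresee from these structures? The forecaster judged a four-centre transfer of a carbon between two heteroatoms to be electronically unfavourable, and it expected the barrier to show that. The forecaster reasoned that N2-C8 would be the weakest link. It reasoned that the amino and hydroxyl groups should make N2 electron-poor and a good leaving group. It reasoned that O5 should assist by pushing electron density into C8. N2-C8 should therefore lengthen first, and N2 should reach over to C1 only once largely detached. C1-O5 should give way last. The forecaster concluded that the transition state should sit near the middle of the path. It expected a path in two stages through one saddle. A distinct second phase should come behind that saddle, and the vinyl group would complete its transfer there.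

How is the path to be read? Barriers are counted from the minimum at the reactant end of the path; unless something else is named they are given in electronic energy, in the gas phase, at B3LYP-D3(BJ)/def2-SVP. Bond orders are Wiberg bond orders in the IAO basis.

What do N2-C1, C1-O5 and N2-C8 look like on the climb? At 24% of the stretch of the path in which the bonds change the electronic energy at B3LYP-D3(BJ)/def2-SVP in the gas phase is 32.9 kcal/mol above the minimum at the reactant end of the path, with N2-C1 at 1.91 Å (bond order 0.32), C1-O5 at 1.46 Å (0.89), N2-C8 at 1.43 Å (0.95).

The next thing to look at in the molecule is the top of the climb. Where does the transition state lie? The transition state lies at 46% of the stretch of the path in which the bonds change. The blind forecast that the transition state would be central holds: judged by how far the bond changes have come, the transition state is central.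

How high is that pass? The calculation gives a barrier of 47.5 kcal/mol in electronic energy above the minimum at the reactant end of the path at B3LYP-D3(BJ)/def2-SVP in the gas phase. Beside it stands a barrier of 46.3 kcal/mol in electronic energy above the minimum at the reactant end of the path at ωB97M-V/def2-TZVP//B3LYP-D3(BJ)/def2-SVP in the gas phase. The blind forecast of 50.0 kcal/mol for the barrier in electronic energy above the minimum at the reactant end of the path at B3LYP-D3(BJ)/def2-SVP in the gas phase was 2.5 kcal/mol too high.

Do the bonds change together or one after the other? Each of the three bonds has its own mark on the stretch. N2-C1 reaches half of its change at 37% of the stretch of the path in which the bonds change; C1-O5 reaches half of its change at 45% of that stretch; N2-C8 reaches half of its change at 71% of that stretch. Take the two bonds that break, C1-O5 and N2-C8. Along the path C1-O5 changes before N2-C8. The forecast that C1-O5 would give way last does not hold. The transition state itself offers two comparisons. At the transition state, N2-C8 is less advanced than N2-C1, and C1-O5 is further along than N2-C8 at the transition state. Now the sequence. The blind forecast that N2-C8 would change before N2-C1 along the path does not hold: along the path N2-C8 lags behind N2-C1.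

How many stages does the path run in? The forecast that the path would run in two stages does not hold: the path runs in one stage.

What is left of the bonds at the close of the stretch? At 100% of the stretch of the path in which the bonds change the electronic energy at B3LYP-D3(BJ)/def2-SVP in the gas phase is 9.9 kcal/mol above the minimum at the reactant end of the path, with N2-C1 at 1.41 Å (bond order 1.07), C1-O5 at 2.66 Å (0.00), N2-C8 at 2.24 Å (0.14). At 100% of that stretch the path is not yet at its end: the energy there lies 7.2 kcal/mol above the minimum at the product end of the path. The step as a whole comes with a reaction energy in electronic energy between the minima at the two ends of the path at B3LYP-D3(BJ)/def2-SVP in the gas phase that comes to 2.7 kcal/mol.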